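Start with the groups next to the metal, and with the step itself: `CC[C@@H]1CCCCN1/C(S)=N/c1c[c:1]([I:4])ccc1C.[Cu:2]<-1(<-[n]2ccccc2-c2cccc[n]12)[N:3]1C(CCC1)=O>>[Cu:2]<-1([c:1]2ccc(c(c2)/N=C(/N2[C@H](CC)CCCC2)S)C)(<-[n]2c(cccc2)-c2[n]1cccc2)([N:3]1C(=O)CCC1)[I:4]`. The ligands on Cu2 at the start include bipyridine and a deprotonated pyrrolidinone. Label check: N3 is the ring nitrogen of that lactam, bonded straight to Cu2, and the bipyridine holds the copper through both of its ring nitrogens. The other partner carries iodine I4 on ring carbon C1 of a benzene ring. That ring also bears a methyl group and an isothiourea group capped by an ethylpiperidine ring. The thiol hydrogen stays on sulfur in both drawn structures, and the stereocentre on the piperidine ring is the same at both ends. Those groups are bonded to the copper at neither end of the step; the action is all around C1, I4 and Cu2.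

What happens here is an oxidative addition of an aryl halide to a neutral copper complex. Which atoms move? By the drawing, Cu2-C1 and Cu2-I4 form while C1-I4 breaks. OrbMol v2 (a neural network potential) yielded structures and energies.

Now for what the drawing leaves open. Do the partners start as separate species, or as a pair? The two molecules make up one complex at the start. Is the aryl iodide already on the copper at that point? At the start the aryl halide lies beside the complex and is not bound to Cu2, so the barrier holds its whole approach. What spin does the copper carry? The complex was taken as a singlet throughout.

On to the shape. How far along is the break of C1-I4 at the top of the climb? At the saddle point C1-I4 stands at 2.44 Å; it is 2.09 Å in the reactant form and 3.03 Å in the product form. And how far along are the new bonds on the copper? Cu2-C1 goes from 2.04 Å at the saddle to 1.91 Å in the product form. At the saddle point Cu2-I4 is 2.52 Å, in the product form 2.49 Å. Does the lactam stay bonded to Cu2 along the way? At the transition state Cu2-N3 is 2.00 Å, in the product form 1.90 Å. How do the new groups settle around the metal? The angle C1-Cu2-I4 moves from 64° at the saddle to 86° in the product form. At the saddle point the angle N3-Cu2-C1 is 99°, in the product form 85°.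

Energies next, and first the bookkeeping. OrbMol v2 imitates ωB97M-V/def2-TZVPD; a small network trained at that level on similar steps corrected its electronic energies. Zero-point energy is left out of the electronic energies. Values are gas-phase electronic energy, measured from the first minimum. The climb to the transition state is an 18.2 kcal/mol barrier. The barrier is counted from a single arrangement and conformer of the partners, and a lower one is not ruled out. Where does the far end of the step land? The second minimum sits 15.6 kcal/mol above the first. Last check on the energy scale: one barrier of the step, forward or back, lies near the method's error. Copper holds one nitrogen of the chelating ligand only loosely at the end of this step.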